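`CC/[CH:5]=[N+:3](/C)[CH2-:2].CCO[C:8]#[CH:6]>>CCO[C:8]1=[CH:6][CH2:2][N:3](C)[C@@H:5]1CC`

`C=C/[CH:5]=[N+:3](/C)[CH2-:2].CCO[C:8]#[CH:6]>>C=C[C@@H:5]1[N:3](C)[CH2:2][CH:6]=[C:8]1OCC`

The pair shown is made of two reactions of a single class: from left to right as drawn, a 1,3-dipolar cycloaddition of an azomethine ylide to an alkyne each time.

The ethyl member and the vinyl member differ at one place: C5 of the ylide bears an ethyl group in the ethyl member and a vinyl group in the vinyl member. On the left-hand side of each reaction stand two molecules. One is the ylide, with the atom chain C5, N3, C2, a positive formal charge on N3 and a negative one on C2. The other is ethoxyacetylene, whose triple bond C8-C6 has the ethoxy group on C8 and a hydrogen on C6. On the right-hand side stands one molecule, with a five-membered ring of C5, N3, C2, C6 and C8. In both reactions the new bonds are C5-C8 and C2-C6. C5-N3 drops to a single bond, C8-C6 drops to a double bond, and the formal charges on N3 and C2 are gone. The changed group stands directly on C5 on both sides, and so on an atom whose bonds change: C5 is doubly bonded to N3 on the left-hand side and is a ring carbon, singly bonded to N3 and C8, on the right-hand side.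

Reaction energies are ranked with their signs, the more negative being the lower, and not ranked at 1.0 kcal/mol or less apart; for both members the reaction energy is taken between the separate, relaxed molecules of the two sides, right-hand side less left-hand side; reactants and products keep the structures optimised at B3LYP-D3(BJ)/def2-SVP, where their harmonic frequencies are computed as well; what is compared throughout is the reaction energy at B3LYP-D3(BJ)/def2-SVP in the gas phase; free energy is meant at 298.15 K, with each molecule as an ideal gas at 1 atm; where two molecules become one, the free motion of two is traded for vibration in one, and the entropy so lost puts the reaction energy in free energy above the electronic one. For the reaction energy in electronic energy the calculation returns -95.7 kcal/mol for the ethyl member and -86.8 kcal/mol for the vinyl member: the ethyl member is lower in reaction energy by 8.9 kcal/mol. In free energy the ethyl member shows a reaction energy of -75.9 kcal/mol, the vinyl member one of -67.7 kcal/mol; the difference comes to 8.2 kcal/mol, and the lower value belongs to the ethyl member. Subtracting the ethyl member's reaction energy from the vinyl member's gives the energy of a formal exchange: the vinyl member's reaction forwards, the ethyl member's backwards. Between electronic energy and free energy the shifts in reaction energy are +19.8 kcal/mol for the ethyl member, +19.1 kcal/mol for the vinyl member; the difference reads +8.9 kcal/mol in electronic energy and +8.2 kcal/mol in free energy and so changes by 0.7 kcal/mol. In this class, where 545 pairs of 374 reactions are counted, by size, reaction energies shift by 17.7 kcal/mol in the median and differences change by 0.7 kcal/mol; eight in ten differences change by no more than 1.6 kcal/mol; 468 pairs can be ranked in electronic energy, and in free energy the ranking is unchanged in 429, reversed in none and lost, as too close, in 39; this pair was itself counted. On a further pair from this class, the difference in electronic energy serves as the estimate in free energy, to within 1.6 kcal/mol eight times out of ten; in 429 of the 468 ranked pairs the lower member stays the same; for a single reaction energy the median shift is 17.7 kcal/mol, two times the difference's 0.7 kcal/mol or more; what is measured is the change of the kind of energy, not the error of the harmonic treatment. Carried over unchanged, this pair's difference would be off by 0.7 kcal/mol, within the 1.6 kcal/mol allowed; in electronic energy as in free energy, the lower reaction energy belongs to the ethyl member.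

How often such an estimate holds was counted on some computed cases of the class; for further cases it may hold less often.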